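`CC(=O)[C@H:4]1[C:7](=O)[O:1][C:9]1=C(C)C`

C4 bears an acetyl group and one hydrogen. C7 bears a carbonyl oxygen and is joined to C4 and to O1. C9 is joined to O1 and to C4, and it carries an exocyclic double bond to a carbon with two methyl groups. The drawn reactant has a four-membered ring. Its ring atoms are C4, C7, O1 and C9.

The step as drawn is `CC(=O)[C@H:4]1[C:7](=O)[O:1][C:9]1=C(C)C>>CC(=O)[CH:4]=[C:7]=O.CC(C)=[C:9]=[O:1]`. As drawn, from left to right, this step is a [2+2] cycloreversion of a 4-alkylidene beta-lactone to two ketenes. C4-C9 and C7-O1 break. C4-C7 rises to a double bond, and O1-C9 rises to a double bond.

From these groups one would expect the two ring bonds to behave differently. The forecaster reasoned that the acetyl group could stabilise negative charge on C4 and that C9 could carry positive charge next to O1. Stretching C4-C9 should therefore cost relatively little. C7-O1 was thought to be an ordinary ester bond that would give way only once ketene character had begun to develop at C7. So C4-C9 should lengthen first, with C7-O1 following. The forecaster judged two ketenes to be less stable than the closed ring, so the transition state should sit late. It reasoned that the stabilised ends should help, but that a carbon-carbon and a carbon-oxygen bond would still have to break with only partial compensation. The forecaster concluded that a single transition state would link reactant and products and that the path would run in one stage.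

For the climb along the path, the level is B3LYP-D3(BJ)/def2-SVP in the gas phase and the energies are given in electronic energy, unless something else is named; a barrier is counted from the minimum at the reactant end of the path. The charges are IAO charges and the bond orders are of Wiberg's kind, in the IAO basis.

Where do C4-C9 and C7-O1 stand at a point near the start of the stretch? 2% into the stretch of the path in which the bonds change, the electronic energy at B3LYP-D3(BJ)/def2-SVP in the gas phase stands at 11.0 kcal/mol above the minimum at the reactant end of the path; C4-C9 is 1.50 Å long (bond order 0.96), C7-O1 is 1.47 Å long (0.92).

Do C4-C9 and C7-O1 change together or one after the other? The blind forecast that C4-C9 would change before C7-O1 along the path does not hold: along the path C7-O1 changes before C4-C9. In numbers, C7-O1 is half changed at 32% of the stretch of the path in which the bonds change, and C4-C9 is half changed at 68% of that stretch.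

Where does the transition state lie? The transition state comes at 60% of that stretch.

How far have C4-C9 and C7-O1 changed by then? The blind forecast that the transition state would be late holds: the two breaking bonds have made 62% of their change in bond order at the transition state, on average: by that measure (under 40% early, over 60% late) it is late; where it lies on the way, in per cent of the stretch, is another measure.

Look again at C4-C9 and C7-O1: 60% into the stretch of the path in which the bonds change, the electronic energy at B3LYP-D3(BJ)/def2-SVP in the gas phase stands at 49.0 kcal/mol above the minimum at the reactant end of the path; C4-C9 is 1.69 Å long (bond order 0.66), C7-O1 is 2.44 Å long (0.08). At 60% of that stretch the path is not yet at its end: the energy there lies 30.0 kcal/mol above the minimum at the product end of the path. The calculation gives a reaction energy of 19.0 kcal/mol in electronic energy between the minima at the two ends of the path at B3LYP-D3(BJ)/def2-SVP in the gas phase.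

How high is the barrier? It comes out as a barrier of 53.1 kcal/mol in electronic energy above the minimum at the reactant end of the path at ωB97M-V/def2-TZVP//B3LYP-D3(BJ)/def2-SVP in the gas phase. Right beside it stands a barrier of 49.0 kcal/mol in electronic energy above the minimum at the reactant end of the path at B3LYP-D3(BJ)/def2-SVP in the gas phase. The blind forecast of 36.0 kcal/mol for the barrier in electronic energy above the minimum at the reactant end of the path at B3LYP-D3(BJ)/def2-SVP in the gas phase came out 13.0 kcal/mol too low.

How many stages does the path have? The blind forecast that the path would run in one stage holds: the path has a single stage.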